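`CC(=O)CC[C:6](C)([CH3:5])[Se@@:2](C)=[O:9]>>CC(=O)CC[C:6](C)=[CH2:5].C[Se:2][OH:9]`

`C[Se@:2](=[O:9])[C:6](C)(CCC(F)(F)F)[CH3:5]>>C[Se:2][OH:9].C[C:6](CCC(F)(F)F)=[CH2:5]`

The two reactions drawn here belong to one class: read from left to right, each is a selenoxide syn elimination.

Both reactions start from the same core: a selenium atom, Se2, that carries a methyl group, a doubly bonded oxygen O9 and the tertiary carbon C6. Besides Se2, C6 bears two methyl groups, one of which is C5, and a chain that begins with two methylene groups. The acetyl member and the trifluoromethyl member react at the same atoms. H5 starts on C5 and ends on O9: the H5-O9 bond forms and the H5-C5 bond breaks. In the same step the C6-Se2 bond breaks, Se2-O9 drops to a single bond, and C5-C6 rises to a double bond. The one change stands at the end of the chain. The acetyl member has an acetyl group there, and the trifluoromethyl member has a trifluoromethyl group. Neither group sits on a reacting atom or next to one: two methylene carbons separate it from C6. The products are an alkene with its double bond between C5 and C6, which keeps the other methyl group and the chain with its end group, and a small selenium compound in which Se2 holds its methyl group and O9, and O9 holds the former H5.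

No structure is optimised anew in the solvent model: the geometries are the gas-phase ones; the zero of both barriers is the reactant at its lowest located minimum; the numbers compared are electronic energies at B3LYP-D3(BJ)/def2-SVP; gaps of 1.0 kcal/mol or less are left uncalled.

The acetyl member's barrier stands at 19.2 kcal/mol and the trifluoromethyl member's at 18.1 kcal/mol in the gas phase; the gap is 1.1 kcal/mol, and the lower barrier is the trifluoromethyl member's.

The barriers in a conductor-like polarizable continuum model of toluene are 19.9 kcal/mol for the acetyl member and 19.0 kcal/mol for the trifluoromethyl member; at 0.9 kcal/mol apart the two are too close to call.

Set against the gas phase, the conductor-like model of toluene moves the acetyl member's barrier by +0.7 kcal/mol and the trifluoromethyl member's by +0.9 kcal/mol; the gap between the two, counted as the trifluoromethyl member's barrier less the acetyl member's, changes from -1.1 kcal/mol to -0.9 kcal/mol, by 0.2 kcal/mol.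

With 76 pairs of 74 reactions of this class counted, 0.9 kcal/mol is the median size of a barrier's move and 0.4 kcal/mol that of a gap's; eight of ten gaps move by 0.6 kcal/mol or less; of the 50 pairs with a called gap in the gas phase the order is the same in the conductor-like model of toluene for 44, the other way round for none and too close to call for 6; this pair is among those counted.

Should a further pair of this class come up, the gap in the conductor-like model of toluene is usually found within 0.6 kcal/mol of the gap in the gas phase; against a gap's 0.4 kcal/mol, a barrier's own median move is 0.9 kcal/mol: twice as much or more; what is counted is what the change of medium does to a pair's gap, not the error of the continuum model.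

This pair's gap moves by 0.2 kcal/mol, within the allowance of 0.6 kcal/mol; the trifluoromethyl member has the lower barrier in the gas phase; in the conductor-like model of toluene the two are too close to call.

How often such an estimate holds was counted on some computed cases of the class; for further cases it may hold less often.

On the same geometries the more reliable ωB97M-V/def2-TZVP gives gas-phase barriers of 28.1 kcal/mol for the acetyl member and 25.7 kcal/mol for the trifluoromethyl member. In toluene, by the same solvent shifts as above, they become 28.8 kcal/mol for the acetyl member and 26.6 kcal/mol for the trifluoromethyl member, so there the trifluoromethyl member has the lower barrier.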